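Each partner in `CC(=O)[N-:5]/[N+:4](C)=[N:1]/C.C1CC1[CH:2]=[CH2:7]>>CC(=O)[N:5]1[N:4](C)[N:1](C)[CH2:7][C@@H:2]1C1CC1` carries its groups directly on or beside the reacting atoms. The azimine `C/[N:1]=[N+:4](\C)[N-:5]C(C)=O` is a chain of three nitrogens. The terminal N5 bears the formal negative charge and the acetyl group, the central N4 bears the formal positive charge and a methyl group, and the other terminal N1, doubly bonded to N4, bears a methyl group. The alkene `[CH2:7]=[CH:2]C1CC1` has a cyclopropyl group on C2, while C7 is a methylene end.

The step drawn here, read from left to right, is a 1,3-dipolar cycloaddition of an azimine to an alkene.

Two bonds form, N1-C7 and N5-C2. C7-C2 drops to a single bond, and N1-N4 drops to a single bond. The product `CC(=O)N1[C@@H](C2CC2)CN(C)N1C` holds a five-membered ring of three nitrogens and two carbons, with the acetyl group on a ring nitrogen and the cyclopropyl group on a ring carbon.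

The forecaster reasoned that the methyl groups on N1 and N4 and the acetyl group on N5 would hinder the approach of the alkene. The forecaster expected a barrier above those of the easiest cycloadditions of small dipoles. The forecaster reasoned that the two new carbon-nitrogen bonds would be paid for by the alkene pi bond and the delocalized pi system of the dipole. It argued that the two nitrogen-nitrogen single bonds of the product should be weak and that the amide conjugation at N5 should be partly retained. The forecaster concluded that the balance would be a clear release of energy and that this release would stay moderate.

How high, then, is the saddle point, and what does the word barrier mean for it? The transition state in question is the endo one. Unless something else is named, an energy here is an electronic energy at ωB97M-V/def2-TZVP on geometries from B3LYP-D3(BJ)/def2-SVP in the gas phase, and a barrier is counted from the separated molecules. On that convention the calculation gives a barrier in electronic energy above the separated molecules at ωB97M-V/def2-TZVP//B3LYP-D3(BJ)/def2-SVP in the gas phase that comes to 12.8 kcal/mol. As for the height of the saddle point, the blind forecast of 17.0 kcal/mol for the barrier in electronic energy above the separated molecules at ωB97M-V/def2-TZVP//B3LYP-D3(BJ)/def2-SVP in the gas phase lies 4.2 kcal/mol over the calculated value.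

One saddle point carries several barriers once the energy method changes on fixed geometries. The barrier in electronic energy above the separated molecules in the gas phase, always with the saddle point and the minima on both sides as optimised at B3LYP-D3(BJ)/def2-SVP, comes to 5.4 kcal/mol at B3LYP-D3(BJ)/def2-SVP, 15.5 kcal/mol at B3LYP/6-31G(d), 13.3 kcal/mol at M06-2X/def2-TZVP and 12.8 kcal/mol at ωB97M-V/def2-TZVP. Going from B3LYP-D3(BJ)/def2-SVP to B3LYP/6-31G(d)//B3LYP-D3(BJ)/def2-SVP, in electronic energy in the gas phase, raises the barrier, counted from the separated molecules, by 10.1 kcal/mol. In the same comparison, going from B3LYP-D3(BJ)/def2-SVP to M06-2X/def2-TZVP//B3LYP-D3(BJ)/def2-SVP, in electronic energy in the gas phase, raises the barrier, counted from the separated molecules, by 7.8 kcal/mol.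

The medium comes last. Two continuum treatments of one solvent open this part: going from the gas phase to a conductor-like polarizable continuum model of acetonitrile at B3LYP-D3(BJ)/def2-SVP, in electronic energy, raises the barrier, counted from the separated molecules, by 3.2 kcal/mol, and going from the gas phase to the SMD (solvation model based on density) continuum model of acetonitrile at B3LYP-D3(BJ)/def2-SVP, in electronic energy, raises the barrier, counted from the separated molecules, by 2.9 kcal/mol. The second solvent has its own pair: going from the gas phase to a conductor-like polarizable continuum model of toluene at B3LYP-D3(BJ)/def2-SVP, in electronic energy, raises the barrier, counted from the separated molecules, by 1.8 kcal/mol, and going from the gas phase to the SMD (solvation model based on density) continuum model of toluene at B3LYP-D3(BJ)/def2-SVP, in electronic energy, raises the barrier, counted from the separated molecules, by 1.3 kcal/mol.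

What remains is where the step leads. The path closes with a -33.3 kcal/mol reaction energy in electronic energy between the minima at the two ends of the path at ωB97M-V/def2-TZVP//B3LYP-D3(BJ)/def2-SVP in the gas phase. The calculation also yields a -28.9 kcal/mol reaction energy in electronic energy between the minima at the two ends of the path at B3LYP-D3(BJ)/def2-SVP in the gas phase. The step carries a -53.5 kcal/mol reaction energy in electronic energy between the separate, relaxed molecules of the two sides at ωB97M-V/def2-TZVP//B3LYP-D3(BJ)/def2-SVP in the gas phase. On the energy of the whole step, the blind forecast of -26.0 kcal/mol for the reaction energy in electronic energy between the separate, relaxed molecules of the two sides at ωB97M-V/def2-TZVP//B3LYP-D3(BJ)/def2-SVP in the gas phase lies 27.5 kcal/mol over the calculated value.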